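One bond has to be made and one broken in `N#C[C@@H]1[NH:1]C[CH2:6]1>>N#C[C@@H]1[NH2+:1]C[CH-:6]1`: N1-H6 forms and C6-H6 breaks. A hydrogen-nitrogen bond forms and a carbon-hydrogen bond breaks: this step and the other members of its class, steps that start from one molecule, taken from two public data sets and computed anew, share this pattern of bonds. For the class it counts which bonds change and which of them share an atom, nothing else in the molecule; no member has more than 9 non-hydrogen atoms.

The reactant is an azetidine, a saturated four-membered ring of one nitrogen and three carbons, with a cyano group on one ring carbon. That carbon also carries one hydrogen and is the one stereocentre as drawn. N1 is the ring nitrogen and carries one hydrogen of its own. Its two ring neighbours are the carbon with the cyano group and an unlabelled methylene carbon. C6 is a second methylene carbon, bearing H6 and one further hydrogen, and it is bonded to those same two ring carbons. H6 passes from C6 to N1, two atoms that stand opposite each other in the ring as drawn and share no bond. New in the product is the N1-H6 bond: N1 now bears two hydrogens and a formal positive charge, and C6 bears one hydrogen and a formal negative charge.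

Electronic energies in the gas phase, barriers from the minimum at the reactant end of the path; both levels on geometries from B3LYP-D3(BJ)/def2-SVP. This step's barrier is 80.3 kcal/mol at B3LYP/def2-SVP and 79.9 kcal/mol at B3LYP-D3(BJ)/def2-SVP: it moves by -0.4 kcal/mol. Eight of ten of the 223 steps of its class computed alike show a move between -0.6 kcal/mol and +0.2 kcal/mol, with a median of -0.2 kcal/mol: this step lies inside that span. A small median move, -0.2 kcal/mol: the allowance is what to mind; take the barrier at B3LYP/def2-SVP of a next step computed alike and add the median of its class; the barrier at B3LYP-D3(BJ)/def2-SVP should lie within 0.4 kcal/mol of that: the sum lay that near in eight of ten or more of the steps counted. Taken as it is, this step's barrier at B3LYP/def2-SVP misses the one at B3LYP-D3(BJ)/def2-SVP by 0.4 kcal/mol; with the median added it reads 80.1 kcal/mol and misses by 0.2 kcal/mol: within the allowance. This step belongs to the 223 steps counted.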